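How close can someone come to this transition state by looking only at the drawn structures?

Let us start with what the forecaster had in front of it, and what it lacked. It could see the two molecules, the bonds that change and what was being asked; it could see no number from the calculation. Here is the step as it saw it: `c1ccc([N-:2][N+:1]#[CH:9])cc1.C[C:3](C)=[CH2:8]>>C[C:3]1(C)[CH:9]=[N:1][N:2](c2ccccc2)[CH2:8]1`. The step drawn here, read from left to right, is a 1,3-dipolar cycloaddition of a nitrile imine to an alkene. Partner A is `[CH:9]#[N+:1][N-:2]c1ccccc1`, which bears N1, N2 and C9, and partner B is `[CH2:8]=[C:3](C)C`, which bears C3 and C8.

Read the drawing slowly. C3 bears two methyl groups, while C8 is a bare methylene end. N2 bears the phenyl ring. Two bonds form, C9-C3 and N2-C8. The product is a five-membered ring, C3-C8 drops to a single bond, and C9-N1 drops from a triple to a double bond.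

Now the reasoning. The forecaster reasoned that pairing C9 with C3 would run against orbital matching and against the two methyl groups on C3. It judged that the dipole would be reactive enough to keep the barrier within bounds. It expected those methyl groups to push C9 away from C3, so C9-C3 should be the longer of the two forming bonds, and N2-C8 to the open methylene should be somewhat shorter. The forecaster argued that two strong sigma bonds replacing two weaker pi bonds should make the step strongly exothermic, so the transition state should come early. It expected the forming bonds to stay well beyond their final lengths at that point.

Now to the calculation, one question at a time. What kind of point are we looking at? The saddle point on this path has a single imaginary frequency of 370i cm-1, and the path has a single stage. C9-C3 makes up 79% of the stretching of the two forming bonds in the imaginary mode, and N2-C8 makes up 21% of the stretching of the two forming bonds in the imaginary mode.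

How high is the pass? Some ground rules come before any energy: the level is ωB97M-V/def2-TZVP//B3LYP-D3(BJ)/def2-SVP in the gas phase, the energies are given in electronic energy and a barrier is counted from the complex of the two partners, unless something else is named. From end to end the step comes to a -62.6 kcal/mol reaction energy in electronic energy between the minima at the two ends of the path at ωB97M-V/def2-TZVP//B3LYP-D3(BJ)/def2-SVP in the gas phase. Reaching the saddle point asks each partner to change shape, and the electronic distortion energy of partner A at B3LYP-D3(BJ)/def2-SVP in the gas phase, 11.8 kcal/mol, is larger than that of partner B, 5.5 kcal/mol. Set against that cost is an electronic interaction energy of -10.7 kcal/mol between the two distorted partners at the transition state at B3LYP-D3(BJ)/def2-SVP in the gas phase. The 11.8 kcal/mol of electronic energy to distort partner A, the 5.5 kcal/mol of electronic energy to distort partner B and the electronic interaction energy of -10.7 kcal/mol between them add up to the barrier of 6.6 kcal/mol in electronic energy above the separated molecules at B3LYP-D3(BJ)/def2-SVP in the gas phase. The main figure for the step is a barrier that comes to 14.6 kcal/mol in electronic energy above the complex of the two partners at ωB97M-V/def2-TZVP//B3LYP-D3(BJ)/def2-SVP in the gas phase. The blind forecast of 12.0 kcal/mol for the barrier in electronic energy above the complex of the two partners at ωB97M-V/def2-TZVP//B3LYP-D3(BJ)/def2-SVP in the gas phase came out 2.6 kcal/mol too low.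

How far apart are the reacting ends at the top of the pass? The optimised structure has C9-C3 measuring 2.29 Å at the transition state. The forecast of 2.40 Å for C9-C3 came out 0.11 Å too long, which counts as a hit. The other forming bond appears with N2-C8 measuring 2.46 Å. The forecast of 2.27 Å for N2-C8 came out 0.19 Å too short. The guess that C9-C3 would be the longer of the two forming bonds does not hold: it is the shorter. The finished ring has C9-C3 measuring 1.52 Å at the product end of the path and N2-C8 measuring 1.46 Å.

What remains is the look of the transition state, and that needs one more convention: the bond orders are of Wiberg's kind, in the IAO basis and the charges are IAO charges, at B3LYP-D3(BJ)/def2-SVP. Take the charges on partner A. The calculation sets C9 with a charge of -0.22 e at the reactant end of the path beside C9 with a charge of -0.13 e at the transition state. For the nitrogen end it sets N2 with a charge of -0.22 e at the reactant end of the path beside N2 with a charge of -0.19 e at the transition state. Taken as whole molecules, the two carry a net charge of -0.02 e on partner A at the transition state and a net charge of 0.02 e on partner B at the transition state.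

Then the bonds. The new contacts stand at a bond order of 0.26 for C9-C3 at the transition state and a bond order of 0.20 for N2-C8. The bonds already present in the partners stand at a bond order of 2.12 for C9-N1, a bond order of 1.64 for C3-C8 and a bond order of 1.41 for N1-N2. C9-C3 has covered 26% of the way to its product bond order, and N2-C8 has covered 20% of the way to its product bond order. The two forming bonds have made 23% of their change in bond order on average. The blind forecast that the transition state would be early holds: the saddle point is early.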